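The bonds to be made and broken carry their atom labels in the reaction as drawn: `C[C:6](N)([N:4]=[CH2:9])[C:1](=O)O>>C[C:6](N)=[N+:4]=[CH-:9].O=[CH:1]O`. The bonds that change in this step: a carbon-hydrogen bond forms, a carbon-carbon bond breaks, a carbon-hydrogen bond breaks and a carbon-nitrogen single bond becomes a double bond; the members of its class, steps that start from one molecule, drawn from two public data sets and recomputed here, share this pattern. Membership goes by the changing bonds and by which of them share an atom, not by what else the molecule bears; the largest member has 9 non-hydrogen atoms.

What is the starting molecule? It is one neutral molecule built round the carbon C6, which bears four groups: a methyl group, an amino group, the carboxylic acid carbon C1 and the nitrogen N4. N4 is double-bonded to the carbon C9, a methylene end, and H9 is one of the two hydrogens on C9. C1 bears a carbonyl oxygen and a hydroxyl group, and you see no hydrogen on it yet. Which atoms take part? You have five: C1, C6, N4, C9 and H9. Which atom bears H9 in the products? C1 does: C1-H9 forms and C9-H9 breaks. C6-C1 breaks as well, and that cuts the molecule in two. What do you get? The piece around C1, with its new bond to the former H9, is formic acid. In the other product, C6-N4 rises to a double bond, and N4 bears two double bonds and a formal positive charge. C9 now bears one hydrogen and a formal negative charge.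

B3LYP-D3(BJ)/def2-SVP, gas phase, for energies, geometries and harmonic frequencies alike; in this class one molecule passes through the saddle point, and both barriers count from the minimum at the reactant end of the path. The energy that vibrations keep at absolute zero, the zero-point energy, differs between starting point and saddle point: that difference is added to the electronic barrier. -4.6 kcal/mol: that is the correction of this step, whose barrier is 53.8 kcal/mol in electronic energy and 49.2 kcal/mol with zero-point energy. Four in five of 38 counted steps of the class show a correction from -6.3 kcal/mol to -3.9 kcal/mol, median -5.7 kcal/mol; this step's correction lies inside that range. To estimate a further step of this class, take 5.7 kcal/mol off its electronic barrier and expect to be within 1.8 kcal/mol, as for at least four in five counted steps. 53.8 kcal/mol less 5.7 kcal/mol leaves 48.1 kcal/mol; computed: 49.2 kcal/mol; the gap, 1.1 kcal/mol, lies inside the margin.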